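Start with what sits where. In `C1[CH:7]=[CH:6][CH:4]=[CH:3]1` five carbons make a ring: C7 and C6 share one double bond, C4 and C3 share the other, and a methylene links C3 back to C7. The other molecule, `O=C(C(F)(F)F)[CH:8]=[CH2:1]`, is a ketone. Its alkene has a bare methylene end at C1, and C8 carries the carbonyl, whose carbon also bears the trifluoromethyl group. So the one substituent on any reacting atom stands on C8.

Both paths run the same bond changes, `C1[CH:7]=[CH:6][CH:4]=[CH:3]1.O=C(C(F)(F)F)[CH:8]=[CH2:1]>>O=C(C(F)(F)F)[C@H:8]1[C@H:3]2C[C@H:7]([CH:6]=[CH:4]2)[CH2:1]1`. C7-C1 forms and C3-C8 forms in the same step. C6-C4 rises to a double bond, while C7-C6, C4-C3 and C1-C8 each drop to a single bond. The bonds give no fork, then. The fork lies in the name: the exo path ends at `O=C([C@@H:8]1[CH2:1][C@H:7]2[CH:6]=[CH:4][C@@H:3]1C2)C(F)(F)F` and the endo path at `O=C([C@H:8]1[CH2:1][C@H:7]2[CH:6]=[CH:4][C@@H:3]1C2)C(F)(F)F`, two products whose drawings differ in the configuration at C8. At the transition state of each path the reacting atoms form a ring of six atoms, and on both paths the ketone's carbonyl group is s-cis to the reacting C1-C8 double bond.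

Now the blind forecast, made from the structures alone. The forecaster reasoned that on the endo path the carbonyl would lie over the pi system of the diene. It reasoned that the empty orbital of that carbonyl could mix there with the occupied orbitals of the diene. The trifluoromethyl group should make this carbonyl unusually poor in electrons, and that should make the stabilisation real. The forecaster mistakenly argued that the same group would push against the methylene bridge in the endo geometry, though it is the exo geometry that puts the group on the side of the bridge. On that mistaken picture, in the exo geometry the group should swing into open space. The forecaster thought that this supposed cost would offset a good part of the orbital gain. The forecaster expected that the electronic gain would still outweigh it and that the endo path would have the lower barrier.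

For the energies, barriers are counted from the separated molecules; unless something else is named they are given in electronic energy, in the gas phase, at ωB97M-V/def2-TZVP//B3LYP-D3(BJ)/def2-SVP. The blind forecast that the endo path would have the lower barrier holds: the barrier in electronic energy above the separated molecules at ωB97M-V/def2-TZVP//B3LYP-D3(BJ)/def2-SVP in the gas phase on the exo path, 9.1 kcal/mol, is higher than that on the endo path, 7.3 kcal/mol. Turning to the size of the gap, the blind forecast of 1.5 kcal/mol for the gap by which the endo path would lie below the other, both barriers taken in electronic energy above the separated molecules at ωB97M-V/def2-TZVP//B3LYP-D3(BJ)/def2-SVP in the gas phase, came out 0.3 kcal/mol too small, which counts as a hit.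

Side by side, the endo path is favoured over the exo path, of the paths computed, and the barrier in electronic energy above the separated molecules at ωB97M-V/def2-TZVP//B3LYP-D3(BJ)/def2-SVP in the gas phase of the endo path lies 1.8 kcal/mol below that of the exo path.

Do the two products differ in energy? The reaction energy in electronic energy between the separate, relaxed molecules of the two sides at ωB97M-V/def2-TZVP//B3LYP-D3(BJ)/def2-SVP in the gas phase on the exo path, -31.2 kcal/mol, and that on the endo path, -31.2 kcal/mol, are about the same.

What is left is what separates the two transition states, one question at a time. To follow the forming bonds I need a yardstick: by bond order is meant the Wiberg bond order in the IAO basis, at B3LYP-D3(BJ)/def2-SVP. As for the position along the path, the transition state is early in both paths. Each path makes two bonds, and the next question is how the pair shares out the change. C7-C1 is further along than C3-C8 at the exo transition state. Over on the other path, the picture reads the same way: at the endo transition state, C7-C1 is further along than C3-C8. Now the bond that closes at C8, on both paths at once: the share of its change in bond order that C3-C8 has made at the endo transition state, 17%, is smaller than that at the exo transition state, 24%. The pair also has a synchronicity, and here the synchronicity at the endo transition state, 0.51, is smaller than that at the exo transition state, 0.66. Two further measures belong beside these: the two paths are about the same in the mean share of their change in bond order that the two forming bonds have made and the share of its change in bond order that C7-C1 has made, all at the transition state.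

One more look at the two barriers, from the geometry's own method: the barrier in electronic energy above the separated molecules at B3LYP-D3(BJ)/def2-SVP in the gas phase on the endo path, 0.8 kcal/mol, is lower than that on the exo path, 2.3 kcal/mol.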